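The reactant `C[C@H:1]([NH2:4])[C@H:5](N)[C:9](=O)O` is a short carbon chain with a functional group on each of its inner positions. C1 bears a methyl group and the amino nitrogen N4. Its neighbour C5 bears a second amino group and the carboxyl carbon C9, which in turn carries a carbonyl oxygen and a hydroxyl group. The products are `C/[CH:1]=[CH:5]/N` and `[NH2:4][C:9](=O)O`. Reading one side against the other, C9-N4 forms, C5-C9 breaks, C1-N4 breaks, and C5-C1 rises to a double bond. The four reacting atoms N4, C1, C5 and C9 close a ring of four atoms in the transition state, and the amino group that stays on C5 ends up next to the new double bond.

What would one expect from the structures alone? The forecaster reasoned that a four-membered array with a migrating nitrogen should be costly. It reasoned that the carbonyl group on C9 would help the attack of N4, and that the retained amino group would ease the end of the path. Neither help was expected to offset the cost of the tight ring, so a high barrier was guessed. On the sequence, the forecaster pictured the lone pair of N4 engaging C9 at the outset. The forecaster thought that C5-C9 would then stretch and release. It reasoned that C1-N4 would let go at the very end, since N4 would be held to C1 by an ammonium-like character at the saddle. The forecaster argued that two sigma bonds would be traded for one sigma and one pi bond, so the step should cost electronic energy and the transition state should lie close to the separating products. The forecaster held that attack and fragmentation would be staggered enough to give the path the look of two stages over one saddle.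

Two conventions are needed for the walk along the path. On the energies, what follows is electronic energy at B3LYP-D3(BJ)/def2-SVP in the gas phase wherever nothing else is named, with each barrier counted from the minimum at the reactant end of the path. On the bonding measures, the bond orders are of Wiberg's kind, in the IAO basis and the charges are IAO charges.

The place to look on the way up is the four-membered ring, with the new bond to nitrogen set beside the two bonds that must go: 51% into the stretch of the path in which the bonds change, the electronic energy at B3LYP-D3(BJ)/def2-SVP in the gas phase stands at 57.4 kcal/mol above the minimum at the reactant end of the path; C9-N4 is 1.58 Å long (bond order 0.74), C5-C9 is 1.69 Å long (0.73), C1-N4 is 1.89 Å long (0.67). Where does the top of the path lie? In the calculation, the transition state lies at 62% of the stretch of the path in which the bonds change. The calculation gives a 62.6 kcal/mol barrier in electronic energy above the minimum at the reactant end of the path at B3LYP-D3(BJ)/def2-SVP in the gas phase. On the same geometries it gives a 65.9 kcal/mol barrier in electronic energy above the minimum at the reactant end of the path at ωB97M-V/def2-TZVP//B3LYP-D3(BJ)/def2-SVP in the gas phase. On the height, the blind forecast of 60.0 kcal/mol for the barrier in electronic energy above the minimum at the reactant end of the path at B3LYP-D3(BJ)/def2-SVP in the gas phase came out 2.6 kcal/mol too low. On the location of the saddle, the blind forecast that the transition state would be late does not hold: judged by how far the bond changes have come, the transition state is central.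

Beyond the top, the question is how much still holds the two fragments to each other through C5-C9 and C1-N4: 75% into the stretch of the path in which the bonds change, the electronic energy at B3LYP-D3(BJ)/def2-SVP in the gas phase stands at 55.3 kcal/mol above the minimum at the reactant end of the path; C9-N4 is 1.48 Å long (bond order 0.91), C5-C9 is 2.00 Å long (0.29), C1-N4 is 2.18 Å long (0.13).

Do the bonds change one after the other? For the new bond and the carbon-carbon bond the calculation gives an answer: along the path C5-C9 lags behind C9-N4. For the two breaking bonds, the blind forecast that C5-C9 would change before C1-N4 along the path has the numbers leaning against it: they put C1-N4 ahead, though not by enough on every measure for a firm call. On the shape of the path as a whole, the forecast that the path would run in two stages does not hold: the path runs in one stage.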